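`C[C:8]1=[C:9](c2cccc(C#N)c2)[O:1][C:4](=[O:3])[C:2]1=[O:5]`

Two substituents sit on the reacting atoms as drawn, a methyl group on C8 and, on C9, a phenyl ring that carries a cyano group at its meta position: `C[C:8]1=[C:9](c2cccc(C#N)c2)[O:1][C:4](=[O:3])[C:2]1=[O:5]>>C[C:8]([C:9](c1cccc(C#N)c1)=[O:1])=[C:2]=[O:5].[C-:4]#[O+:3]`. The step drawn here, read from left to right, is a loss of carbon monoxide from a furan-2,3-dione to an alpha-oxoketene.

The reactant `C[C:8]1=[C:9](c2cccc(C#N)c2)[O:1][C:4](=[O:3])[C:2]1=[O:5]` is a five-membered ring with one oxygen and four carbons. Around it run O1, C4, C2, C8 and C9, and C9 closes back onto O1. The ring oxygen O1 has two carbon neighbours, C9 and C4. C4 bears O3 by a double bond, and with O1 beside it that carbon is the carbonyl carbon of a cyclic ester. Its other neighbour, C2, bears O5 by a double bond and is a ketone carbon, linked in the ring to C8. The two carbonyl carbons are therefore directly bonded to each other. The ring's one carbon-carbon double bond joins C8 and C9, and neither of these atoms carries a hydrogen. The cyano group is bonded to the phenyl ring, and none of its bonds stands among those that change.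

Two ring bonds break, O1-C4 and C4-C2. These are the two bonds that hold C4 in the ring, and C4 departs with O3 as carbon monoxide, in which C4-O3 rises to the triple bond as drawn. The open-chain product `C[C:8](=[C:2]=[O:5])[C:9](=[O:1])c1cccc(C#N)c1` has two new features. O1-C9 has risen to a double bond, giving a ketone at C9, which keeps its phenyl ring, and C8-C9 has dropped to a single bond. C2-C8 has risen to a double bond, giving a ketene in which C8 keeps its methyl group and C2 bears only C8 and O5.

Electronic energies in the gas phase, barriers from the reactant at its lowest located minimum; both levels on geometries from B3LYP-D3(BJ)/def2-SVP. From B3LYP-D3(BJ)/def2-SVP to B3LYP-D3(BJ)/def2-TZVP this step's barrier goes from 34.6 kcal/mol to 30.3 kcal/mol: by -4.3 kcal/mol. That move has a median of -3.4 kcal/mol in its class (219 steps computed alike) and runs from -4.3 kcal/mol to -2.9 kcal/mol in eight of ten: this step lies at the lower edge of that span. What to allow for on a next step of this class computed alike: 0.9 kcal/mol around the barrier at B3LYP-D3(BJ)/def2-SVP with the class's median added, as in eight of ten or more of these steps. On this step itself 34.6 kcal/mol with the median added gives 31.2 kcal/mol, 0.9 kcal/mol from the 30.3 kcal/mol at B3LYP-D3(BJ)/def2-TZVP: within that allowance.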